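Start with the groups at the reacting atoms of `c1coc(C/[C:8](=[O+:7]/[O-:6])[CH2:3]c2ncco2)n1>>c1coc(C/[C:8]([O:7][OH:6])=[CH:3]/c2ncco2)n1`. C8 carries O7 by a double bond, and O7 carries O6; as drawn, O7 has the positive formal charge and O6 the negative one. C8 also bears two methylene groups, and each of them bears an oxazole ring, joined through the ring carbon that stands between the ring's oxygen and its nitrogen. C3 is one of these two methylene carbons. The step drawn here, read from left to right, is a 1,4-shift of a hydrogen from the syn alkyl group of a carbonyl oxide to its end oxygen. Which hydrogen is it? It is H3, one of the two hydrogens on C3. And where does it end up? On O6, with C8 and O7 standing between O6 and C3 in the chain of atoms. The H3-C3 bond breaks and the H3-O6 bond forms. What becomes of the atoms in between? C3-C8 rises to a double bond, and C8-O7 drops to a single bond. What do you have in the product? The charges are gone, and C8 now bears a hydroperoxide group, with the former H3 on O6 and O7 joined to C8. C3 now bears one hydrogen and its oxazole ring, and the new double bond joins it to C8. Gas phase, electronic energies, barriers from the reactant at its lowest located minimum; the geometries come from B3LYP-D3(BJ)/def2-SVP. From B3LYP/def2-SVP to B3LYP-D3(BJ)/def2-SVP this step's barrier goes from 18.6 kcal/mol to 20.1 kcal/mol: by +1.5 kcal/mol. Its class, 52 steps computed alike, has a median of +0.2 kcal/mol for that change, with eight of ten from -0.6 kcal/mol to +1.9 kcal/mol: this step lies inside that span. In the median the class hardly moves, by +0.2 kcal/mol: what matters is the allowance; for a next step of this class computed alike, add the class's median to its barrier at B3LYP/def2-SVP and allow 1.7 kcal/mol either way for the barrier at B3LYP-D3(BJ)/def2-SVP: eight of ten or more of the counted steps lay inside. Taken as it is, this step's barrier at B3LYP/def2-SVP misses the one at B3LYP-D3(BJ)/def2-SVP by 1.5 kcal/mol; once the median is added the distance is 1.3 kcal/mol (the sum: 18.8 kcal/mol): within the allowance. This step belongs to the 52 steps counted.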